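The problem concerns one unimolecular rearrangement, `C[C:8](=O)[C:2](=O)/[CH:5]=[C:9](/C)N>>C[C:8](=O)[C:9](C)(N)[CH:5]=[C:2]=O`. What follows is electronic energy at B3LYP-D3/TZVP in the gas phase wherever nothing else is named, with each barrier counted from the reactant as the data set optimised it on its own. The energies are the RGD1 data set's own, at B3LYP-D3/TZVP; the set assigned the saddle point to this reaction with a trained classifier and reports no path followed from it at a DFT level; bond orders and charges are ours, at B3LYP-D3(BJ)/def2-SVP on the data set's geometries. How high is the barrier of this step, and what is its reaction energy?

The solution begins with the drawn structures. In the reactant `C[C:8](=O)[C:2](=O)/[CH:5]=[C:9](/C)N` the acetyl carbon C8 is bonded to C2, which is itself a carbonyl carbon. C2 is bonded to C5, and C5 is doubly bonded to C9, the carbon that carries a methyl group and an amino group. In the product `C[C:8](=O)[C:9](C)(N)[CH:5]=[C:2]=O` the acetyl group stands on C9, which now has four single bonds, and C2 has become the central carbon of a ketene unit. Two bonds are therefore exchanged: C8-C9 forms and C2-C8 breaks. In the frame that remains, C2-C5 rises to a double bond and C9-C5 drops to a single bond. The reacting atoms C8, C2, C5 and C9 form a ring of four atoms at the transition state, so the acetyl carbon bridges both termini of a three-carbon frame.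

What height should such a saddle point have? The forecaster reasoned that the amino group would polarise C9 positively and draw the acetyl carbon toward it. It thought that the oxygen on C2 would take up the electrons left by the breaking bond. The forecaster judged the product to be a poor bargain, since a conjugated system would be traded for a ketene and a quaternary carbon. The transition state was expected to stand above that product, and a shift of this kind was expected to be sluggish.

The calculation gives a barrier of 63.9 kcal/mol in electronic energy at B3LYP-D3/TZVP in the gas phase (above the reactant as the data set optimised it on its own). On the height of the saddle point, the blind forecast of 38.0 kcal/mol for the barrier in electronic energy at B3LYP-D3/TZVP in the gas phase (above the reactant as the data set optimised it on its own) came out 25.9 kcal/mol too low. For the balance of the two sides the calculation gives a reaction energy of 18.0 kcal/mol in electronic energy at B3LYP-D3/TZVP in the gas phase (between the molecules of the two sides, each as the data set optimised it on its own). The back reaction, from ketene to enaminone, has a 45.9 kcal/mol reverse barrier in electronic energy at B3LYP-D3/TZVP in the gas phase (above the product as the data set optimised it on its own).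

Where does the acetyl carbon stand at the saddle point? The forecaster pictured C8 roughly between the two termini. It expected C8 to keep somewhat closer to C2, because it thought that the ketene would be slow to develop.

In the calculated geometry, C2-C8 at the transition state, 2.02 Å, is shorter than C8-C9, 2.26 Å. For the new bond, the blind forecast of 2.20 Å for C8-C9 at the transition state came out 0.06 Å too short, which counts as a hit. For the old bond, the forecast of 2.15 Å for C2-C8 came out 0.13 Å too long, which counts as a hit.

How far has each bond changed in this picture? A word on definitions is needed here: charges are IAO charges and bond orders are Wiberg bond orders in the IAO basis, at B3LYP-D3(BJ)/def2-SVP on the data set's geometries. The calculation finds a bond order of 0.27 for C8-C9 at the transition state and a bond order of 0.39 for C2-C8. As shares of the whole change, C8-C9 has made 29% of its change in bond order, and C2-C8 has made 58% of its change in bond order. By the mean of these shares, the transition state is central. In the frame the calculation finds a bond order of 1.56 for C2-C5 at the transition state and a bond order of 1.04 for C9-C5.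

The answer: a barrier of 63.9 kcal/mol in electronic energy at B3LYP-D3/TZVP in the gas phase (above the reactant as the data set optimised it on its own); a reaction energy of 18.0 kcal/mol in electronic energy at B3LYP-D3/TZVP in the gas phase (between the molecules of the two sides, each as the data set optimised it on its own).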